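A: The first thing the forecaster thought on seeing `c1cc(C2CC2)[c:1]([N:2]=[N+:8]=[N-:4])[n:3]c1>>c1cc(C2CC2)[c:1]2[n:2][n:8][n:4][n:3]2c1` was that the azide chain would bend over onto the ring nitrogen of its own pyridine.

B: Before we follow that thought, what does the drawing itself tell us?

A: The step drawn here, read from left to right, is an azide-tetrazole ring closure.

B: Then name the atoms for me.

A: The azide is a chain of three nitrogens. N2 is bonded to C1, N8 is the middle nitrogen with the formal positive charge, and N4 is the end nitrogen with the formal negative charge. N3 is the pyridine nitrogen, and it is bonded to C1 as well. The cyclopropyl group stands on the other ring carbon next to C1. N3-N4 is the new bond, and no bond breaks. The product keeps the six-membered ring and adds a five-membered ring fused to it. That new ring holds four nitrogens and one carbon.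

B: What costs did the forecaster count on the way to a barrier?

A: It reasoned that the azide would have to bend appreciably at N8, at a price in energy. The pyridine would also have to give up part of its ring character before the new bicyclic system could form.

B: And what would help?

A: The forecaster reasoned that the closure would be intramolecular, with the reacting atoms already held a few bonds apart. It expected the lone pair on N3 to be well aligned for attack on the electrophilic N4.

B: Would the cyclopropyl group matter?

A: The forecaster judged that the group would release some electron density toward N3 and the ring carbons. That should trim the barrier slightly and leave the rest of the reasoning untouched. The forecaster inferred a single figure for the barrier from this balance of costs and help.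

B: What would the transition state look like?

A: The forecaster pictured N3 and N4 at a distance intermediate between their separation in the reactant and their bond in the product. It reasoned that the bending of the azide and the partial loss in the pyridine would place the saddle there. It concluded that the transition state would be central along the path, neither clearly early nor clearly late.

B: Good, now the calculation. On what terms do we compare?

A: The level is ωB97M-V/def2-TZVP//B3LYP-D3(BJ)/def2-SVP in the gas phase and the energies are given in electronic energy, unless something else is named; a barrier is counted from the minimum at the reactant end of the path. The path has a single stage. For the whole step the calculation arrives at a reaction energy in electronic energy between the minima at the two ends of the path at ωB97M-V/def2-TZVP//B3LYP-D3(BJ)/def2-SVP in the gas phase that comes to -6.2 kcal/mol.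

B: What does a surrounding medium do to the climb?

A: Going from the gas phase to a conductor-like polarizable continuum model of toluene at B3LYP-D3(BJ)/def2-SVP, in electronic energy, moves the barrier, counted from the reactant at its lowest located minimum, by 0.5 kcal/mol, which counts as about the same. Going from the gas phase to the SMD (solvation model based on density) continuum model of toluene at B3LYP-D3(BJ)/def2-SVP, in electronic energy, lowers the barrier, counted from the reactant at its lowest located minimum, by 1.2 kcal/mol. Going from the gas phase to a conductor-like polarizable continuum model of acetonitrile at B3LYP-D3(BJ)/def2-SVP, in electronic energy, lowers the barrier, counted from the reactant at its lowest located minimum, by 1.1 kcal/mol. Going from the gas phase to the SMD (solvation model based on density) continuum model of acetonitrile at B3LYP-D3(BJ)/def2-SVP, in electronic energy, lowers the barrier, counted from the reactant at its lowest located minimum, by 1.8 kcal/mol.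

B: And the barrier itself, across the methods?

A: With the saddle point and the minima on both sides kept as optimised at B3LYP-D3(BJ)/def2-SVP, the barrier in electronic energy above the minimum at the reactant end of the path in the gas phase comes to 19.5 kcal/mol at B3LYP-D3(BJ)/def2-SVP, 16.9 kcal/mol at B3LYP-D3(BJ)/6-31G(d), 20.4 kcal/mol at M06-2X/6-31G(d), 19.2 kcal/mol at PBE0-D3(BJ)/def2-TZVP and 19.3 kcal/mol at ωB97M-V/def2-TZVP. The blind forecast of 21.0 kcal/mol for the barrier in electronic energy above the minimum at the reactant end of the path at ωB97M-V/def2-TZVP//B3LYP-D3(BJ)/def2-SVP in the gas phase lies 1.7 kcal/mol over the calculated value and counts as a hit.

B: What does the new bond look like at the saddle point?

A: The optimised structure has N3-N4 measuring 2.00 Å at the transition state. The forecast of 2.00 Å for N3-N4 is exactly the calculated value and counts as a hit. The end of the path has N3-N4 measuring 1.35 Å at the product end of the path.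

B: Now the electrons. What happens on the two atoms that meet, and in the bonds?

A: Charges are IAO charges and bond orders are Wiberg bond orders in the IAO basis, at B3LYP-D3(BJ)/def2-SVP. The ring nitrogen shows N3 with a charge of -0.31 e at the reactant end of the path, then N3 with a charge of -0.18 e at the transition state. The azide end shows N4 with a charge of -0.14 e at the reactant end of the path, then N4 with a charge of -0.08 e at the transition state. The bonds that change carry a bond order of 0.43 for N3-N4, a bond order of 1.16 for C1-N2 and a bond order of 2.09 for N8-N4. N3-N4 stands at 35% of its change in bond order.

B: Where on the path does that put the transition state?

A: The blind forecast that the transition state would be central does not hold: this is an early transition state.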